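Two groups sit next to the reacting carbons in this reaction: `COC(=O)[C:8]1=[CH:6][CH:5]=[C:3](C)[CH2:4][S:10](=O)(=O)[CH2:1]1>>COC(=O)[C:8](/[CH:6]=[CH:5]\[C:3](C)=[CH2:4])=[CH2:1].O=[S:10]=O`. The step drawn here, read from left to right, is a cheletropic loss of sulfur dioxide from a 2,7-dihydrothiepine 1,1-dioxide to a hexa-1,3,5-triene whose middle double bond is cis along the chain. In the reactant `COC(=O)[C:8]1=[CH:6][CH:5]=[C:3](C)[CH2:4][S:10](=O)(=O)[CH2:1]1`, the ring counts seven atoms: S10, C1, C8, C6, C5, C3 and C4. S10 carries two oxygens and stands between the methylene carbons C1 and C4, each with two hydrogens. C1 is joined to C8, which carries the methyl ester group. C4 is joined to C3, which carries the methyl group. C5 and C6 each carry one hydrogen, and the ring double bonds are C3-C5 and C6-C8. C1-S10 breaks, C4-S10 breaks, and S10 leaves with its two oxygens as sulfur dioxide, `O=S=O`. C3-C5 drops to a single bond, and C6-C8 drops to a single bond. C4-C3 rises to a double bond, C5-C6 rises to a double bond, and C8-C1 rises to a double bond. The ring is gone in the open chain `[CH2:4]=[C:3](C)/[CH:5]=[CH:6]\[C:8](=[CH2:1])C(=O)OC`, where C1 and C4 are methylene ends bearing no sulfur. Electronic energies in the gas phase, barriers from the reactant at its lowest located minimum; both levels on geometries from B3LYP-D3(BJ)/def2-SVP. 20.3 kcal/mol at B3LYP/def2-SVP, 21.6 kcal/mol at B3LYP-D3(BJ)/def2-SVP: this step's barrier moves by +1.3 kcal/mol between the two. Among the 109 steps of its class computed alike the median move is +1.6 kcal/mol; between +0.8 kcal/mol and +1.8 kcal/mol lie eight of ten: this step lies inside that span. The barrier at B3LYP/def2-SVP with the class's median added came within 0.8 kcal/mol of the barrier at B3LYP-D3(BJ)/def2-SVP in eight of ten or more of these steps: allow for as much on a next step of the class. This step's own barriers, 20.3 kcal/mol at B3LYP/def2-SVP and 21.6 kcal/mol at B3LYP-D3(BJ)/def2-SVP, differ by 1.3 kcal/mol; adding the median gives 21.9 kcal/mol and leaves 0.3 kcal/mol: within the allowance. This step is not among the 109 steps counted. B3LYP-D3(BJ)/def2-SVP puts this step's barrier too low: on the same geometries ωB97M-V/def2-TZVP gives 38.0 kcal/mol.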